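`F[C:9]([O:2][CH2:8][CH:4]=[CH2:7])=[CH2:5]`

As drawn, the one group on the reacting atoms that is neither hydrogen nor part of the reacting chain is the fluorine on C9. That carbon also carries the oxygen O2 and is doubly bonded to C5, a methylene end with two hydrogens. On the other side of O2 stands C8, a second methylene, joined to C4, which bears one hydrogen and is doubly bonded to the terminal methylene C7. The reactant, `F[C:9]([O:2][CH2:8][CH:4]=[CH2:7])=[CH2:5]`, is an ether: O2 links a fluorine-bearing two-carbon alkene unit to a three-carbon alkene unit. The six atoms C5, C9, O2, C8, C4 and C7 make an open chain with a methylene at each end, and the molecule has no ring and no alkyl substituent.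

In the reaction the two ends of that chain meet: C5-C7 forms, and O2-C8 breaks in the same step. C9-O2 rises to a double bond, and C8-C4 rises to a double bond. C5-C9 drops to a single bond, and C4-C7 drops to a single bond. At the transition state the reacting atoms form a ring of six atoms, in a chair shape.

The product, `F[C:9](=[O:2])[CH2:5][CH2:7][CH:4]=[CH2:8]`, is an acyl fluoride and an isomer of the reactant, with an unbranched chain of five carbons. The fluorine remains on C9, which now also bears O2 as its carbonyl oxygen. C5 and C7 are two linked methylenes between C9 and C4. C4 still has its one hydrogen, and C8 is the terminal methylene of the new alkene, at the far end of the chain from the fluorine.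

This reaction's class has a card, which rests on 43 reactions of our own computing; each is, as drawn, a Claisen-type [3,3]-sigmatropic rearrangement of an allyl vinyl or allyl aryl ether, sulfide or amine, and has a path that joins its two ends; all of them are computed here along the path that passes through a chair-shaped saddle point, and start from an allyl vinyl ether with at most one group, at position 2. The level is ωB97M-V/def2-TZVP//B3LYP-D3(BJ)/def2-SVP in the gas phase, the energies are electronic, and a barrier counts from the minimum at the reactant end of the path. The card's barriers have a median of 26.8 kcal/mol; eight of ten lie between 22.2 kcal/mol and 31.2 kcal/mol. As an estimate for a member left out, the median of the others has a mean absolute error of 2.3 kcal/mol; for 60% of the members it lies within two kcal/mol. This reaction's own estimate, made without it, is 26.9 kcal/mol. Computed for this reaction itself, the barrier is 21.9 kcal/mol. That lies under the lower end of the span of the card's middle eight tenths. The estimate missed by 5.0 kcal/mol, too high; that is larger than the card's mean error of 2.3 kcal/mol. At the saddle point, C5-C7: between 2.31 Å and 2.45 Å in eight of ten of the card's reactions, 2.34 Å by the card's estimate, 2.47 Å in the calculation; O2-C8: between 1.86 Å and 1.91 Å in eight of ten of the card's reactions, 1.88 Å by the card's estimate, 1.88 Å in the calculation. By how far its bonds have changed, this is an early transition state.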